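`C[C:5]1=[C:3]([N+](=O)[O-])[C:1](=[O:8])[C:10](=[O:2])[N:4]1C`

Read the groups off the drawing of this step: a nitro group on C3, a methyl group on C5 and a methyl group on N4, in `C[C:5]1=[C:3]([N+](=O)[O-])[C:1](=[O:8])[C:10](=[O:2])[N:4]1C>>C/[C:5]([C:3]([N+](=O)[O-])=[C:1]=[O:8])=[N:4]\C.[C-:10]#[O+:2]`. As drawn, from left to right, this step is a loss of carbon monoxide from a pyrrole-2,3-dione to an imidoylketene. What stands on the left? One molecule, `C[C:5]1=[C:3]([N+](=O)[O-])[C:1](=[O:8])[C:10](=[O:2])[N:4]1C`, built on a single five-membered ring. Inside that ring, C10 carries the carbonyl oxygen O2 and stands between N4 and C1, and C1 carries the carbonyl oxygen O8. What stands on the right? Two molecules: the imidoylketene `C/[N:4]=[C:5](\C)[C:3](=[C:1]=[O:8])[N+](=O)[O-]`, an open chain, and carbon monoxide `[C-:10]#[O+:2]`, which is made up of C10 and O2. Which bonds are gone? Two bonds break, both of them at C10: N4-C10 breaks and C10-C1 breaks. Which bonds are new? No pair of atoms is newly joined on the right, and what is new lies in the drawn bond orders. N4-C5 rises to a double bond, and this makes the nitrogen end of the chain an imine. C1-C3 rises to a double bond, which gives the carbon bearing O8 a double bond on each side. C3-C5 drops to a single bond. C10-O2 rises to a triple bond, and you now find a formal negative charge on C10 and a formal positive charge on O2. For both reaction energies the reactant side's energy is taken off the product side's: a difference between the separate, relaxed molecules of the two sides; throughout this class one molecule becomes two; the geometries, the harmonic frequencies and the energies all come from one level, B3LYP-D3(BJ)/def2-SVP in the gas phase. This step's reaction energy: 41.9 kcal/mol in electronic energy, 37.2 kcal/mol with zero-point energy; the correction is -4.7 kcal/mol. Splitting one molecule into two turns some vibrations into free motion; each vibration holds zero-point energy even at absolute zero, and the product side carries less of that energy. Across all classes, over 8,144 computed steps in which one molecule becomes two (none larger than 24 non-hydrogen atoms), -3.8 kcal/mol is the median correction, and from -5.0 kcal/mol to -2.4 kcal/mol lie four in five; so a step of no known class is estimated by its electronic reaction energy less 3.8 kcal/mol, with 1.4 kcal/mol as the margin. The 226 steps counted for this class have their median correction at -4.8 kcal/mol, and four in five of the corrections lie between -5.1 kcal/mol and -4.6 kcal/mol; this step's own correction lies inside that range. The finer rule puts the reaction energy with zero-point energy of a further step of the class at its electronic reaction energy less 4.8 kcal/mol, margin 0.3 kcal/mol (how far that range reaches from its median); a margin here is on the correction alone, not on the reaction energy's own accuracy. For this step the coarser estimate is 38.1 kcal/mol, the computed value 37.2 kcal/mol: 0.9 kcal/mol away, inside the coarser rule's margin of 1.4 kcal/mol. By the class's median, 41.9 kcal/mol less 4.8 kcal/mol, the estimate for this step is 37.1 kcal/mol: a gap of 0.1 kcal/mol to the computed 37.2 kcal/mol, inside the class's margin of 0.3 kcal/mol; of the two the class's rule lands nearer. This step's electronic reaction energy is better taken from ωB97M-V/def2-TZVP, which on the same geometries gives +31.8 kcal/mol.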